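Notes to self on the hydroxy-carbonyl swap, forecast against calculation. What the forecaster could see: the two drawn structures, `[H]/N=N/[C:2](=[O:1])[CH2:9][OH:8]` going to `[H]/N=N/[CH:2]([OH:1])[CH:9]=[O:8]`, the list of bonds that change, and the method and medium. What it could not see: any energy, any distance, any bond order from the calculation.

Reading the structures is simple enough. C2 carries the diazene group and the carbonyl oxygen O1. Its neighbour C9 carries H9 and the hydroxyl oxygen O8, which bears H8. C9-H9 breaks and C2-H9 forms. O8-H8 breaks and O1-H8 forms. In the drawing C9-O8 rises to a double bond and C2-O1 drops to a single bond. The carbonyl and the hydroxyl group trade places along the two-carbon backbone, and the diazene stays where it is.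

Now the reasoning of the forecast. The forecaster pictured both hydrogens crossing in a single transition state, with H9 bridging the two carbons. It reasoned that moving a hydrogen between neighbouring carbons with no cationic centre to drive it should be intrinsically costly, so a high barrier was expected. The forecaster thought the hydroxyl hydrogen would have the easier job and would mostly go along with the motion of H9. The forecaster argued that the diazene should stabilise the starting structure through its link with the carbonyl, and that this would be gone in the product. To the forecaster this would push the transition state somewhat toward the product side. The forecaster concluded that the two-hydrogen symmetry of the process would keep it in the middle, so a central transition state was the guess. H9 was expected to sit almost equally distant from C2 and C9, slightly closer to C2.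

On to the optimised saddle point, geometry before energy. The reacting atoms form a ring of six atoms there. Start with the bond being made to the carbonyl carbon: the structure has a C2-H9 distance of 1.56 Å at the transition state, against a C2-H9 distance of 1.11 Å at the product end of the path. The blind forecast of 1.33 Å for C2-H9 at the transition state came out 0.23 Å too short. The bond that H9 is leaving comes next: it starts from a C9-H9 distance of 1.11 Å at the reactant end of the path and stands at a C9-H9 distance of 1.31 Å at the transition state. For this distance, the forecast of 1.36 Å for C9-H9 came out 0.05 Å too long, which counts as a hit.

The other hydrogen deserves a look too. At the saddle point H8 shows an O1-H8 distance of 1.02 Å and an O8-H8 distance of 1.75 Å.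

How far have the bonds come? A convention to fix beforehand: charges are IAO charges and bond orders are Wiberg bond orders in the IAO basis, at B3LYP-D3(BJ)/def2-SVP. On the oxygen side, O8-H8 has covered 87% of the way to its product bond order at the transition state, and O1-H8 has covered 85% of the way to its product bond order. On the carbon side, C9-H9 has covered 44% of the way to its product bond order, and C2-H9 has covered 29% of the way to its product bond order. So H8 runs well ahead of H9, rather than mostly going along with it as the forecaster had guessed. For the sequence I note that along the path O8-H8 and O1-H8 change together, and that along the path C9-H9 lags behind O8-H8. Likewise, along the path O1-H8 changes before C2-H9. Averaged, the four forming and breaking bonds have made 61% of their change in bond order on average at the transition state, and the calculation attaches a synchronicity of 0.73 at the transition state. As to where the saddle point lies on the way: the blind forecast that the transition state would be central does not hold: this is a late transition state.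

Last, the energies. Convention for these notes: unless something else is named, an energy here is an electronic energy at ωB97M-V/def2-TZVP on geometries from B3LYP-D3(BJ)/def2-SVP in the gas phase, and a barrier is counted from the minimum at the reactant end of the path. The two ends of the path are separated by a reaction energy of 3.6 kcal/mol in electronic energy between the minima at the two ends of the path at ωB97M-V/def2-TZVP//B3LYP-D3(BJ)/def2-SVP in the gas phase. The climb to the saddle point comes out as a 48.4 kcal/mol barrier in electronic energy above the minimum at the reactant end of the path at ωB97M-V/def2-TZVP//B3LYP-D3(BJ)/def2-SVP in the gas phase. The blind forecast of 51.0 kcal/mol for the barrier in electronic energy above the minimum at the reactant end of the path at ωB97M-V/def2-TZVP//B3LYP-D3(BJ)/def2-SVP in the gas phase came out 2.6 kcal/mol too high.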